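Bonds to make and break, straight from `Fc1ccc([N:2]=[N+:6]=[N-:1])cc1.CS[C:7]#[C:3]C>>CS[c:7]1[n:2](-c2ccc(F)cc2)[n:6][n:1][c:3]1C`: N2-C7 and N1-C3 form, and no bond breaks outright. As drawn, from left to right, this step is a 1,3-dipolar cycloaddition of an azide to an alkyne.

The azide is `[N-:1]=[N+:6]=[N:2]c1ccc(F)cc1`, a chain of three nitrogens on a benzene ring, with fluorine on the ring carbon para to the chain. N2 is the nitrogen attached to the ring. N6 is the middle nitrogen, drawn with a formal positive charge. N1 is the terminal nitrogen, drawn with a formal negative charge. The alkyne is `C[C:3]#[C:7]SC`, an internal alkyne with different groups on its two carbons and no hydrogen on either. C7 bears a methylthio group, attached through sulfur, and C3 bears a methyl group.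

The reacting ends of the azide are N2 and N1; those of the alkyne are C7 and C3. As drawn, the nitrogen carrying the aryl ring pairs with the carbon carrying sulfur, and the terminal nitrogen pairs with the carbon carrying methyl. N6 gets no new bond and stays between N2 and N1. N2-N6 and N6-N1 are drawn as double bonds in the azide and C7-C3 as a triple bond in the alkyne; each stands as a ring bond in the product. The fluorine, the benzene ring and the methyl on sulfur take no part in these bond changes.

The product `CS[c:7]1[c:3](C)[n:1][n:6][n:2]1-c1ccc(F)cc1` has one new ring, five-membered, made of three nitrogens and two carbons, with no formal charges drawn. In it N2 bears the aryl ring, C7 the methylthio group and C3 the methyl group.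

Geometries from B3LYP-D3(BJ)/def2-SVP; on them electronic energies in the gas phase, barriers from the separated molecules. This step's barrier reads 14.3 kcal/mol at B3LYP-D3(BJ)/def2-SVP and 20.4 kcal/mol at ωB97M-V/def2-TZVP, a move by +6.1 kcal/mol. Among the 131 steps of its class computed alike the median move is +5.8 kcal/mol; between +5.1 kcal/mol and +6.7 kcal/mol lie eight of ten: this step lies inside that span. In eight of ten or more of these steps the class's median, added to the barrier at B3LYP-D3(BJ)/def2-SVP, gave the barrier at ωB97M-V/def2-TZVP to within 0.9 kcal/mol: on a next step of the class computed alike allow for that much. This step's own sum, 20.1 kcal/mol, misses its barrier at ωB97M-V/def2-TZVP by 0.3 kcal/mol: within the allowance; with nothing added the two barriers lie 6.1 kcal/mol apart; this step is itself among the 131 steps counted.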